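The bonds to read off `CC(C)[C:9]1=[C:6](C)[CH2:5][O:4][C:8](=O)[CH2:1]1>>CC(C)[C:9]([C:6](C)=[CH2:5])=[CH2:1].O=[C:8]=[O:4]` are two that break, C1-C8 and C5-O4, and no bond forms between atoms that were apart. The starting molecule is a cyclic ester with a ring of six atoms, five carbons and one oxygen, and that ring holds one carbon-carbon double bond. Going round it, C1 is a methylene carbon joined to the carbonyl carbon C8, and C8 carries the carbonyl oxygen and the ring oxygen O4. O4 is joined to C5, another methylene carbon. C5 is bonded to C6, which bears a methyl group, and C6 is double-bonded to C9, which bears an isopropyl group and is joined to C1. With both bonds gone, the ring opens and C8 leaves with its two oxygens as carbon dioxide, in which O4-C8 rises to a double bond. The remaining four ring carbons make up an open-chain diene: C1-C9 and C6-C5 each rise to a double bond, C9-C6 drops to a single bond, and C1 and C5 are now methylene ends.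

45 reactions that we have computed ourselves make up a card (a summary in numbers, counted over reactions of one class) of this reaction's class: each is, as drawn, a retro-hetero-Diels-Alder loss of carbon dioxide from a 3,6-dihydro-2-pyranone to a diene; without exception they start from a 3,6-dihydro-2-pyranone with groups at positions 4 and 5, neither of them an aryl or hetaryl group; their size: 9 to 12 non-hydrogen atoms in all. Energies are electronic energies at ωB97M-V/def2-TZVP//B3LYP-D3(BJ)/def2-SVP in the gas phase; a barrier counts from the minimum at the reactant end of the path. The card's barriers: median 45.3 kcal/mol; eight in ten from 36.4 kcal/mol to 50.5 kcal/mol. As an estimate for a member left out, the median of the others has a mean absolute error of 3.3 kcal/mol; for 58% of the members it lies within two kcal/mol. Made without this reaction, the estimate is 45.4 kcal/mol. The barrier that the calculation finds for this reaction is 43.9 kcal/mol. The range of eight in ten of the card's barriers has this one inside it. 1.5 kcal/mol too high: so the estimate came out, a miss smaller than the card's mean error of 3.3 kcal/mol. At the saddle point, C1-C8 measures 1.69 Å to 1.80 Å in eight of ten of the card's reactions, 1.75 Å by the card's estimate and 1.73 Å in the calculation; C5-O4 measures 2.14 Å to 2.22 Å in eight of ten of the card's reactions, 2.18 Å by the card's estimate and 2.23 Å in the calculation.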